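The reactant side is an enamine that is also an enol: a carbon-carbon double bond carries an amino group and an ethynyl group on one carbon and a hydroxyl group with a hydrogen on the other. The labelled reaction is `C#[C:9]/[C:6](=[CH:7]/O)[NH2:4]>>C#[C:9][CH:7](O)[C-:6]=[NH2+:4]`. As drawn, the ethynyl group migrates across the double bond to the neighbouring carbon: C7-C9 forms and C6-C9 breaks.

The IAO charges on the labelled atoms, at B3LYP-D3(BJ)/def2-SVP, in e, each at the reactant end of the path, at the transition state and at the product end: N4 -0.50, -0.42, -0.32; C6 0.05, -0.10, -0.16; C9 -0.03, -0.03, -0.03; C7 0.00, 0.11, 0.06. C6 is the carbon that bears the amino group and, on the reactant side, the ethynyl group; on the product side it is drawn with a formal negative charge next to a positive nitrogen, and on the way to the transition state C6 has become more negative by 0.15 e: the largest such shift among the labelled atoms. C7 is the carbon that bears the hydroxyl group and a hydrogen, and it is the atom to which the ethynyl carbon C9 becomes attached; among the labelled atoms C7 has become more positive by 0.11 e on the way to the transition state, more than any other.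

The Wiberg bond orders (IAO basis, at B3LYP-D3(BJ)/def2-SVP) of the bonds that change, again at the reactant end of the path, the transition state and the product end: C7-C9 0.01, 0.68, 1.03; C6-C9 1.11, 0.69, 0.02; C6-N4 1.10, 1.31, 1.70; C6-C7 1.63, 1.18, 1.01. The ethynyl carbon C9 bridges C6 and C7 at the transition state, where these three atoms make up a ring, and at the transition state C7-C9, which forms, has gone through 66% of its change in bond order, the most among the bonds that form or break, and C6-C9, which breaks, through 39%, the least. Over the bonds that form or break (C7-C9 and C6-C9), and not over those that only change their order, the synchronicity at the transition state comes to 0.75; at 1 all of them would have gone through the same share of their change in bond order. Added up over the changing bonds that end at one atom, the Wiberg orders at the reactant end of the path, at the transition state and at the product end come to: C6 (C6-C9, C6-N4 and C6-C7): 3.84, 3.18, 2.73, at the transition state neither lowest nor highest by as much as 0.10; C7 (C7-C9 and C6-C7): 1.64, 1.86, 2.04, at the transition state neither lowest nor highest by as much as 0.10. For this migration of the ethynyl group from C6 to C7 the calculation gives a 63.4 kcal/mol barrier in electronic energy above the minimum at the reactant end of the path at ωB97M-V/def2-TZVP//B3LYP-D3(BJ)/def2-SVP in the gas phase.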